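The forecaster had the drawing and little else: the structures, the bonds that change, the level and the medium, and no number from the calculation. The step on the page is `C[C@@:6](c1c(F)c(F)c(F)c(F)c1F)([CH2:4][CH:7]=[CH2:8])[CH:5]=[CH2:3]>>C/[C:6](c1c(F)c(F)c(F)c(F)c1F)=[CH:5]\[CH2:3][CH2:8][CH:7]=[CH2:4]`.

As drawn, from left to right, this step is a Cope rearrangement.

Take the drawing from left to right. C6 is a quaternary carbon carrying a methyl group, a pentafluorophenyl ring, the vinyl group made of C5 and C3, and the allyl chain that runs from C4 through C7 to C8. The bond C4-C6 breaks and the new bond C8-C3 forms, joining the two unsubstituted end carbons. C7-C4 rises to a double bond, and so does C6-C5. C8-C7 drops to a single bond, and so does C5-C3. In the product, C6 is one end of a trisubstituted alkene and still carries its methyl group and its ring.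

The forecaster reasoned that the substituents would matter mostly at C6. Breaking the bond to so heavily substituted a carbon should come easier. It expected the aryl ring to spread the partial radical character developing at C6. The forecaster concluded that the barrier should lie noticeably below that of the plain unsubstituted diene. It expected C4-C6 to be rather long at the transition state. It also expected C8-C3 to be a bit shorter than C4-C6, because the two end carbons should join readily. The forecaster argued that the new alkene in conjugation with the ring would give the step a strong drive. It concluded that the transition state should be early.

Now the calculation. The level is ωB97X-D/def2-TZVP//B3LYP-D3(BJ)/def2-SVP in the gas phase, the energies are given in electronic energy and a barrier is counted from the reactant at its lowest located minimum, unless something else is named. The path has a single stage. The climb to the top of that path comes out as a barrier of 36.2 kcal/mol above the reactant at its lowest located minimum, in electronic energy at ωB97X-D/def2-TZVP//B3LYP-D3(BJ)/def2-SVP in the gas phase. The blind forecast of 27.0 kcal/mol for the barrier in electronic energy above the reactant at its lowest located minimum at ωB97X-D/def2-TZVP//B3LYP-D3(BJ)/def2-SVP in the gas phase lies 9.2 kcal/mol under the calculated value. For the step from end to end, the calculation gives a -8.9 kcal/mol reaction energy between the reactant and the product, each at its lowest located minimum, in electronic energy at ωB97X-D/def2-TZVP//B3LYP-D3(BJ)/def2-SVP in the gas phase.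

Next comes the geometry. At the saddle point, the six reacting atoms form a ring roughly in the chair form of cyclohexane. The breaking bond starts from a C4-C6 distance of 1.57 Å at the reactant end of the path. The optimised saddle point has a C4-C6 distance of 2.18 Å at the transition state. The forecast of 2.25 Å for C4-C6 is 0.07 Å longer than the calculated value and counts as a hit. The forming bond ends with a C8-C3 distance of 1.55 Å at the product end of the path. At the saddle point the structure shows a C8-C3 distance of 2.23 Å at the transition state. The forecast of 2.08 Å for C8-C3 is 0.15 Å shorter than the calculated value and counts as a hit. The guess that C8-C3 would be a bit shorter than C4-C6 does not hold, though: at this saddle point C8-C3 is slightly the longer of the two. The motion across the top is a single imaginary frequency of 456i cm-1. In that motion, C8-C3 makes up 56% of the stretching of the two forming and breaking bonds in the imaginary mode, and C4-C6 makes up 44% of the stretching of the two forming and breaking bonds in the imaginary mode.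

How far have the bonds come at that point? Bond orders are Wiberg bond orders in the IAO basis and charges are IAO charges, at B3LYP-D3(BJ)/def2-SVP. The two bonds that carry the step stand as C8-C3 with a bond order of 0.36 at the transition state and C4-C6 with a bond order of 0.43. Elsewhere in the ring stand C8-C7 with a bond order of 1.51 and C5-C3 with a bond order of 1.53. Next to them come C7-C4 with a bond order of 1.42 and C6-C5 with a bond order of 1.34. In terms of progress, C8-C3 has made 37% of its change in bond order, and C4-C6 has made 55% of its change in bond order. The two forming and breaking bonds have made 46% of their change in bond order on average. The calculation also reports a synchronicity of 0.81 at the transition state. As for the position of the transition state on the path, the blind forecast that the transition state would be early does not hold: this is a central transition state.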